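How high is the barrier of this step, and how far does that number differ from one level of theory to the next?

Start with the ring of atoms in which the bonds change: at the saddle point of `Br[c:6]1o[cH:4][cH:7][cH:8]1.COC(=O)OC[CH:1]=[O:3]>>COC(=O)OC[C@H:1]1[C@:6]2(Br)O[C@@H:4]([CH:7]=[CH:8]2)[O:3]1`, the reacting atoms form a ring of six atoms, and the shape is endo. The step drawn here, read from left to right, is a hetero-Diels-Alder reaction of a diene with a heterodienophile.

Now read the two molecules from the drawing. In `Br[c:6]1[cH:8][cH:7][cH:4]o1`, the five-membered ring holds one oxygen, and that oxygen is bonded to C6, which carries the bromine, and to C4, which carries a hydrogen. In `COC(=O)OC[CH:1]=[O:3]`, C1 and O3 make up the aldehyde group, and a methylene joins C1 to the carbonate group. Two new bonds join the molecules: C6-C1 forms and C4-O3 forms. Inside the five-membered ring, C8-C7 rises to a double bond, C6-C8 drops to a single bond and C7-C4 drops to a single bond. C1-O3 drops to a single bond. In `COC(=O)OC[C@@H:1]1[O:3][C@@H:4]2[CH:7]=[CH:8][C@@:6]1(Br)O2`, three bridges link C6 and C4: the ring oxygen, C8-C7 and C1-O3.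

The saddle point and the minima on both sides were optimised at B3LYP-D3(BJ)/def2-SVP, and B3LYP/def2-SVP and PBE0-D3(BJ)/def2-SVP are single points on those geometries. How high does the saddle point stand above the separated molecules at each of these levels? By how much does each single point shift that barrier? For the energies, here the level is B3LYP-D3(BJ)/def2-SVP in the gas phase, energies are told in electronic energy and a barrier is measured from the separated molecules, save where something else is named.

Take the shifts level by level. In electronic energy in the gas phase, the change from B3LYP-D3(BJ)/def2-SVP to B3LYP/def2-SVP//B3LYP-D3(BJ)/def2-SVP raises the barrier, counted from the separated molecules, by 9.6 kcal/mol. The second single point comes next: in electronic energy in the gas phase, the change from B3LYP-D3(BJ)/def2-SVP to PBE0-D3(BJ)/def2-SVP//B3LYP-D3(BJ)/def2-SVP lowers the barrier, counted from the separated molecules, by 2.8 kcal/mol.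

Now turn to the heights themselves: level after level on the same structures (the saddle point and the minima on both sides, from B3LYP-D3(BJ)/def2-SVP), the barrier in electronic energy above the separated molecules in the gas phase reads 17.8 kcal/mol at B3LYP-D3(BJ)/def2-SVP, 27.4 kcal/mol at B3LYP/def2-SVP and 15.0 kcal/mol at PBE0-D3(BJ)/def2-SVP.

What about the two sides of the step, the product against the separated molecules? The calculation arrives at a 0.0 kcal/mol reaction energy in electronic energy between the separate, relaxed molecules of the two sides at B3LYP-D3(BJ)/def2-SVP in the gas phase. Next comes a 9.6 kcal/mol reaction energy in electronic energy between the separate, relaxed molecules of the two sides at B3LYP/def2-SVP//B3LYP-D3(BJ)/def2-SVP in the gas phase. Then there is a -6.9 kcal/mol reaction energy in electronic energy between the separate, relaxed molecules of the two sides at PBE0-D3(BJ)/def2-SVP//B3LYP-D3(BJ)/def2-SVP in the gas phase.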